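Begin with what sits on the atoms that react. In `C/[N+:8]([O-:3])=[CH:5]/C1CC1`, C5 carries one hydrogen and a cyclopropyl group and is doubly bonded to N8. N8 carries a methyl group and the formal positive charge, while O3, bonded to N8 alone, carries the formal negative charge. In `C[C:1]#[C:6]CO`, C1 and C6 are the two ends of the triple bond: C1 carries a methyl group and C6 a hydroxymethyl group.

The whole change as drawn is `C/[N+:8]([O-:3])=[CH:5]/C1CC1.C[C:1]#[C:6]CO>>C[N:8]1[O:3][C:1](C)=[C:6](CO)[C@@H:5]1C1CC1`.

As drawn, from left to right, this step is a 1,3-dipolar cycloaddition of a nitrone to an alkyne.

Reading the two sides against each other, two bonds form, C5-C6 and O3-C1. C5-N8 drops to a single bond, and C6-C1 drops from a triple to a double bond. The drawn product holds a five-membered ring of one nitrogen, one oxygen and three carbons, and the groups named above stay on the atoms that carried them. C5 carries four different groups in the drawn product. What the drawing leaves open is the energy along the way and the state of the bonds at each point. For all that follows, the level is B3LYP-D3(BJ)/def2-SVP in the gas phase and the energies are given in electronic energy, unless something else is named; a barrier is counted from the complex of the two partners. The bond orders are of Wiberg's kind, in the IAO basis and the charges are IAO charges.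

Two distances are to be watched: C5 to C6, and O3 to C1. What are they near the start of the stretch in which the bonds change, and what energy belongs to that point?

The point at 2% of the stretch of the path in which the bonds change has an electronic energy at B3LYP-D3(BJ)/def2-SVP in the gas phase of 11.6 kcal/mol above the complex of the two partners, with 2.70 Å for C5-C6 (bond order 0.05), 2.52 Å for O3-C1 (0.06).

Where does the transition state lie?

The transition state lies at 41% of the stretch of the path in which the bonds change.

How high is the barrier to it?

The calculation finds a 20.4 kcal/mol barrier at B3LYP-D3(BJ)/def2-SVP in the gas phase, in electronic energy, above the complex of the two partners, and next to it stands a 21.2 kcal/mol barrier at ωB97M-V/def2-TZVP//B3LYP-D3(BJ)/def2-SVP in the gas phase, in electronic energy, above the complex of the two partners.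

How far have the two forming bonds changed at that transition state?

The two forming bonds have made 31% of their change in bond order at the transition state, on average: by that measure (under 40% early, over 60% late) it is early; where it lies on the way, in per cent of the stretch, is another measure. Along the path the bonds change in one stage.

Beyond the transition state, attention stays on the same two pairs of atoms, C5 with C6 and O3 with C1. What lengths and bond orders do they show at a point in the later part of the stretch?

The point at 73% of the stretch of the path in which the bonds change has an electronic energy at B3LYP-D3(BJ)/def2-SVP in the gas phase of 1.8 kcal/mol above the complex of the two partners, with 1.80 Å for C5-C6 (bond order 0.78), 1.74 Å for O3-C1 (0.73).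

The path goes on beyond the point at 73% of that stretch: the energy there is still 39.2 kcal/mol above the minimum at the product end of the path. The step as drawn has a -37.4 kcal/mol reaction energy at B3LYP-D3(BJ)/def2-SVP in the gas phase, in electronic energy, between the minima at the two ends of the path.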